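Two bonds have to go in `CC(=O)c1ccc(-[c:5]2[n:6][n:1](C3CC3)[c:8](=O)[o:4]2)cc1>>CC(=O)c1ccc([C:5]#[N+:6][N-:1]C2CC2)cc1.O=[C:8]=[O:4]`: C5-O4 and N1-C8 break, and no new bond forms between any two atoms. As drawn, from left to right, this step is a loss of carbon dioxide from a 1,3,4-oxadiazol-2(3H)-one to a nitrile imine.

Let's read the drawing together. The reactant holds a five-membered ring of C5, N6, N1, C8 and O4. What does each end of that ring carry? C5 bears an aryl ring with an acetyl group at its opposite end, N1 bears a cyclopropyl group, and C8 bears an oxygen outside the ring. C8 and O4 leave with that outer oxygen as carbon dioxide, and C8-O4 gains double-bond character. What stays behind? You get a chain of C5, N6 and N1, drawn with a triple bond C5-N6, a positive charge on N6 and a negative charge on N1.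

So you have two questions. How high is the saddle point on the way there, and how far does that number differ from level to level?

The saddle point and the minima on both sides were optimised at B3LYP-D3(BJ)/def2-SVP, and every other level here is a single point on those structures. The level is B3LYP-D3(BJ)/def2-SVP in the gas phase, the energies are given in electronic energy and a barrier is counted from the reactant at its lowest located minimum, unless something else is named. On that footing the calculation arrives at a barrier of 55.1 kcal/mol at B3LYP-D3(BJ)/def2-SVP in the gas phase, in electronic energy, above the reactant at its lowest located minimum. For the two ends of the step you get a reaction energy of 48.1 kcal/mol at B3LYP-D3(BJ)/def2-SVP in the gas phase, in electronic energy, between the separate, relaxed molecules of the two sides.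

Now begin with B3LYP/6-31G(d). The step costs a barrier of 55.8 kcal/mol at B3LYP/6-31G(d)//B3LYP-D3(BJ)/def2-SVP in the gas phase, in electronic energy, above the reactant at its lowest located minimum, and its two ends stand at a reaction energy of 44.3 kcal/mol at B3LYP/6-31G(d)//B3LYP-D3(BJ)/def2-SVP in the gas phase, in electronic energy, between the separate, relaxed molecules of the two sides. How far is that from your starting value? Set against B3LYP-D3(BJ)/def2-SVP, B3LYP/6-31G(d)//B3LYP-D3(BJ)/def2-SVP moves the barrier, counted from the reactant at its lowest located minimum, by 0.7 kcal/mol: the two values count as about the same; both barriers are in electronic energy in the gas phase.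

Next comes M06-2X/6-31G(d). Here you find a barrier of 64.0 kcal/mol at M06-2X/6-31G(d)//B3LYP-D3(BJ)/def2-SVP in the gas phase, in electronic energy, above the reactant at its lowest located minimum, along with a reaction energy of 56.6 kcal/mol at M06-2X/6-31G(d)//B3LYP-D3(BJ)/def2-SVP in the gas phase, in electronic energy, between the separate, relaxed molecules of the two sides. Set against B3LYP-D3(BJ)/def2-SVP, M06-2X/6-31G(d)//B3LYP-D3(BJ)/def2-SVP raises the barrier, counted from the reactant at its lowest located minimum, by 8.9 kcal/mol; both barriers are in electronic energy in the gas phase.

What happens with another basis set under the same functional? Take M06-2X/6-311+G(d,p). The saddle point now stands at a barrier of 59.9 kcal/mol at M06-2X/6-311+G(d,p)//B3LYP-D3(BJ)/def2-SVP in the gas phase, in electronic energy, above the reactant at its lowest located minimum, and the two ends at a reaction energy of 50.3 kcal/mol at M06-2X/6-311+G(d,p)//B3LYP-D3(BJ)/def2-SVP in the gas phase, in electronic energy, between the separate, relaxed molecules of the two sides. Set against B3LYP-D3(BJ)/def2-SVP, M06-2X/6-311+G(d,p)//B3LYP-D3(BJ)/def2-SVP raises the barrier, counted from the reactant at its lowest located minimum, by 4.8 kcal/mol; both barriers are in electronic energy in the gas phase.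

Two levels remain. The first, ωB97X-D/6-311+G(d,p), yields a barrier of 59.3 kcal/mol at ωB97X-D/6-311+G(d,p)//B3LYP-D3(BJ)/def2-SVP in the gas phase, in electronic energy, above the reactant at its lowest located minimum and a reaction energy of 48.6 kcal/mol at ωB97X-D/6-311+G(d,p)//B3LYP-D3(BJ)/def2-SVP in the gas phase, in electronic energy, between the separate, relaxed molecules of the two sides. Set against B3LYP-D3(BJ)/def2-SVP, ωB97X-D/6-311+G(d,p)//B3LYP-D3(BJ)/def2-SVP raises the barrier, counted from the reactant at its lowest located minimum, by 4.2 kcal/mol; both barriers are in electronic energy in the gas phase. The second, ωB97M-V/def2-TZVP, yields a barrier of 62.0 kcal/mol at ωB97M-V/def2-TZVP//B3LYP-D3(BJ)/def2-SVP in the gas phase, in electronic energy, above the reactant at its lowest located minimum and a reaction energy of 52.9 kcal/mol at ωB97M-V/def2-TZVP//B3LYP-D3(BJ)/def2-SVP in the gas phase, in electronic energy, between the separate, relaxed molecules of the two sides. And its distance from your starting value? Set against B3LYP-D3(BJ)/def2-SVP, ωB97M-V/def2-TZVP//B3LYP-D3(BJ)/def2-SVP raises the barrier, counted from the reactant at its lowest located minimum, by 6.9 kcal/mol; both barriers are in electronic energy in the gas phase.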